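Question: for the loss of methane from `C#CCN=C(C)C`, what did a forecast made from the structures alone say about the barrier, the lengths of the changing bonds and the look of the transition state, and what does the calculation give?

The forecaster could see the drawn structures, the list of bonds that change, the level and the medium. It saw no number from the calculation. The labelled reaction is `C#C[CH2:6][N:2]=[C:9](C)[CH3:4]>>C#C[CH:6]=[N+:2]=[C-:9]C.[CH4:4]`. In the reactant, N2 is doubly bonded to C9, C9 bears two methyl groups, one of which is C4, and N2 is singly bonded to C6, which holds H6 and the ethynyl group. In the products, C4 and H6 belong to methane, `[CH4:4]`, and what remains is `C#C[CH:6]=[N+:2]=[C-:9]C`, drawn with a positive formal charge on N2 and a negative one on C9. Between the two pictures C4-H6 forms, C4-C9 breaks and C6-H6 breaks. The reacting atoms H6, C6, N2, C9 and C4 make a ring of five at the transition state.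

The forecaster reasoned that the charge-separated product should be much less stable than the reactant, so that the barrier would have to exceed the reaction energy. It thought that methane is a poor leaving fragment and that the hydrogen would be taken from a weakly acidic carbon. The forecaster argued that the ethynyl group and the nitrogen might give some help at C6. Even so, it expected a very high barrier, since a strong carbon-carbon bond and a carbon-hydrogen bond would both have to be given up in a five-centre arrangement. The forecaster inferred that a transition state of so costly a step should look like the products. It therefore expected C4-C9 to be well stretched and C4-H6 to be already fairly short, and it guessed a late transition state.

Now the geometry. At the saddle point the calculation gives C4-H6 at 1.39 Å and C4-C9 at 2.32 Å and C6-H6 at 1.42 Å at the transition state. For what follows, charges are IAO charges and bond orders are Wiberg bond orders in the IAO basis, at B3LYP-D3(BJ)/def2-SVP on the data set's geometries. The calculation gives a bond order of 0.51 for C4-H6 at the transition state, a bond order of 0.34 for C4-C9 and a bond order of 0.43 for C6-H6. On how far each has come: C4-H6 has made 52% of its change in bond order, and C4-C9 has made 66% of its change in bond order. For the bond that gives up the hydrogen, C6-H6 has made 53% of its change in bond order. Over all three, on average the three forming and breaking bonds stand at 57% of their change in bond order. For the methyl carbon and the hydrogen it receives, the calculation gives C4 with a charge of -0.56 e and H6 with a charge of 0.15 e.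

Next the energies, under one convention: energies are given in electronic energy at B3LYP-D3/TZVP in the gas phase, unless something else is named, and a barrier is counted from the reactant as the data set optimised it on its own. The energies are the RGD1 data set's own, at B3LYP-D3/TZVP; the set assigned the saddle point to this reaction with a trained classifier and reports no path followed from it at a DFT level; bond orders and charges are ours, at B3LYP-D3(BJ)/def2-SVP on the data set's geometries. The calculation gives a 79.5 kcal/mol barrier in electronic energy at B3LYP-D3/TZVP in the gas phase (above the reactant as the data set optimised it on its own). For the two sides it gives a reaction energy of 36.7 kcal/mol in electronic energy at B3LYP-D3/TZVP in the gas phase (between the molecules of the two sides, each as the data set optimised it on its own). For the back reaction, methane adding to the ylide, it gives a reverse barrier of 42.8 kcal/mol in electronic energy at B3LYP-D3/TZVP in the gas phase (above the separate products, each as the data set optimised it on its own).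

The verdicts follow, item by item. On the height: the blind forecast of 78.0 kcal/mol for the barrier in electronic energy at B3LYP-D3/TZVP in the gas phase (above the reactant as the data set optimised it on its own) came out 1.5 kcal/mol too low, which counts as a hit. On the forming bond: the blind forecast of 1.45 Å for C4-H6 at the transition state came out 0.06 Å too long, which counts as a hit. On the breaking carbon-carbon bond: the forecast of 2.10 Å for C4-C9 came out 0.22 Å too short. On the position of the saddle point: the blind forecast that the transition state would be late does not hold: the transition state is central.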